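The ring in which the bonds change has five atoms, and the reaction of the chloro member draws it plainly: `c1ccc([N+:7](=[CH2:3])[O-:9])cc1.Cl[C:1]#[CH:6]>>Cl[C:1]1=[CH:6][O:9][N:7](c2ccccc2)[CH2:3]1`. Walk round the ring of the product and you meet C1, C6, O9, N7 and C3, then C1 again. Three of these atoms come from `[CH2:3]=[N+:7]([O-:9])c1ccccc1`: C3 is its methylene end, N7 carries the phenyl ring, and O9 is bonded to N7 alone. The other two, C1 and C6, are the ends of the triple bond in `[CH:6]#[C:1]Cl`. Two bonds form in the drawing: C3-C1 is one new bond and O9-C6 is the other. C3-N7, double in the drawn reactant, drops to a single bond. C1-C6, triple in the drawn reactant, stands as the ring double bond in `Cl[C:1]1=[CH:6][O:9][N:7](c2ccccc2)[CH2:3]1`. N7-O9 is drawn single on both sides. The drawing alone gives neither the height of the climb nor the way the work is shared between the two new bonds.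

Now look at what changes from member to member. The molecule `[CH2:3]=[N+:7]([O-:9])c1ccccc1` is common to all five, and C6 carries a hydrogen in all five. The group that varies sits on C1, which makes it a direct neighbour of the reacting bonds and places it on one of the five ring atoms. In the chloro and bromo members, with `[CH:6]#[C:1]Cl` and `[CH:6]#[C:1]Br`, a halogen atom is bonded straight to C1. In the methylthio member, with `[CH:6]#[C:1]SC`, a sulfur atom is bonded to C1, and that sulfur carries a methyl group. In the ethyl and hydroxymethyl members, with `[CH:6]#[C:1]CC` and `[CH:6]#[C:1]CO`, the atom on C1 is a methylene carbon, which bears a methyl group in the ethyl member and an oxygen in the hydroxymethyl member. That sorts the five into three groups by the atom on C1: halogen, sulfur and carbon. In every product the group stays on C1, on the ring double bond and beside the ring methylene C3.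

Anyone choosing among these five for a ring synthesis wants two things answered. How high is the climb for each? And which other quantity moves along with it from member to member?

Start with the climb itself. Energies are given in electronic energy at ωB97M-V/def2-TZVP//B3LYP-D3(BJ)/def2-SVP in the gas phase and a barrier is counted from the separated molecules, unless something else is named. For the two halogen members, the barrier in electronic energy above the separated molecules at ωB97M-V/def2-TZVP//B3LYP-D3(BJ)/def2-SVP in the gas phase for the chloro member, 10.7 kcal/mol, and that for the bromo member, 9.7 kcal/mol, are about the same. Between the sulfur group and one of the carbon groups, the barrier in electronic energy above the separated molecules at ωB97M-V/def2-TZVP//B3LYP-D3(BJ)/def2-SVP in the gas phase for the methylthio member, 8.0 kcal/mol, is lower than that for the ethyl member, 12.1 kcal/mol. The member with an oxygen on its side chain comes in with a 9.0 kcal/mol barrier in electronic energy above the separated molecules at ωB97M-V/def2-TZVP//B3LYP-D3(BJ)/def2-SVP in the gas phase for the hydroxymethyl member. The five members span a range of 4.1 kcal/mol between the lowest and the highest value of the barrier in electronic energy above the separated molecules at ωB97M-V/def2-TZVP//B3LYP-D3(BJ)/def2-SVP in the gas phase in the series.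

The plainest thing to set beside that climb is what each ring closure gives back overall. In rising order of the reaction energy in electronic energy between the separate, relaxed molecules of the two sides at ωB97M-V/def2-TZVP//B3LYP-D3(BJ)/def2-SVP in the gas phase: the bromo member, -57.2 kcal/mol, and the chloro member, -57.2 kcal/mol, about the same; the hydroxymethyl member, -54.5 kcal/mol; the methylthio member, -53.2 kcal/mol; the ethyl member, -51.6 kcal/mol. Does the reaction energy go along with the barrier here? Among the five members, in four of the seven pairs that differ in both, the lower barrier in electronic energy above the separated molecules at ωB97M-V/def2-TZVP//B3LYP-D3(BJ)/def2-SVP in the gas phase goes with the lower reaction energy between the separate, relaxed molecules of the two sides, in the other three with the higher: the two do not go one way together.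

Next come the two new bonds as they stand at the transition state. On the carbon side of the ring, the halogen members show C3-C1 at 2.21 Å at the transition state of the chloro member and C3-C1 at 2.23 Å at the transition state of the bromo member. The sulfur group brings C3-C1 at 2.27 Å at the transition state of the methylthio member, and the two carbon groups bring C3-C1 at 2.19 Å at the transition state of the ethyl member and C3-C1 at 2.18 Å at the transition state of the hydroxymethyl member. On the oxygen side, in rising order of the length of O9-C6 at the transition state: the methylthio member, 2.11 Å; the ethyl member, 2.18 Å, and the hydroxymethyl member, 2.18 Å, about the same; the bromo member, 2.22 Å, and the chloro member, 2.22 Å, about the same. And the O9-C6 distance at the transition state, does it go along with the barrier? Among the five members, in four of the six pairs that differ in both, the lower barrier in electronic energy above the separated molecules at ωB97M-V/def2-TZVP//B3LYP-D3(BJ)/def2-SVP in the gas phase goes with the shorter O9-C6 distance at the transition state, in the other two with the longer: the two do not go one way together; in one further pair the barrier differs though that distance does not.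

Distances are one view of the new bonds, and bond orders are another: bond orders are Wiberg bond orders in the IAO basis and charges are IAO charges, at B3LYP-D3(BJ)/def2-SVP. How far have the two new bonds come by the top of the climb? The transition state is early in all five members. Among the halogens, on average the two forming bonds stand at 27% of their change in bond order at the transition state of the chloro member, and on average the two forming bonds stand at 26% of their change in bond order at the transition state of the bromo member. Among the other three, on average the two forming bonds stand at 29% of their change in bond order at the transition state of the methylthio member, on average the two forming bonds stand at 29% of their change in bond order at the transition state of the ethyl member, and on average the two forming bonds stand at 30% of their change in bond order at the transition state of the hydroxymethyl member.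

How evenly is the work shared between the two new bonds in each member? In rising order of the synchronicity at the transition state: the chloro member, 0.85, and the bromo member, 0.86, and the ethyl member, 0.88, and the hydroxymethyl member, 0.90, about the same; the methylthio member, 1.00. Look at the sulfur group once again, on its own. At the transition state of the methylthio member, O9-C6 and C3-C1 are about equally far along.

That leaves the atom that carries the varied group, C1 itself, the one ring atom where the five members differ as drawn. In rising order of the charge on C1 at the transition state: the methylthio member, -0.25 e; the bromo member, -0.21 e; the chloro member, -0.14 e; the hydroxymethyl member, -0.10 e; the ethyl member, -0.07 e. Does the charge on C1 at the transition state go along with the barrier? Among the five members, in six of the seven pairs that differ in both, the lower barrier in electronic energy above the separated molecules at ωB97M-V/def2-TZVP//B3LYP-D3(BJ)/def2-SVP in the gas phase goes with the more negative charge on C1 at the transition state, in the other one with the less negative.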